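My notes give several numbers for the barrier of this one step, so which of them is the barrier?

Let us start from the drawing, before any number: `COC(=O)c1c[nH:3][c:8](=[O:5])cn1.[OH2:4]>>COC(=O)c1c[n:3][c:8]([OH:5])cn1.[OH2:4]`. The ring has six atoms, two of them nitrogen, and carries the ester group on a ring carbon. N3 carries H3, and the ring neighbour C8 carries O5 as a carbonyl oxygen. The second molecule is water, with O4 holding H4. On the right, the former H3 sits on O4, the former H4 sits on O5, and N3 has lost its hydrogen. C8-O5 drops to a single bond. The step drawn here, read from left to right, is a tautomerisation by a 1,3-proton shift over one relay molecule. Two bonds form, H3-O4 and O5-H4, and two break, H3-N3 and O4-H4, in the same step.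

What height does this saddle point have? In which kind of energy is that height counted, and from which starting point?

Before the first number, read every energy as electronic energy at ωB97M-V/def2-TZVP on geometries from B3LYP-D3(BJ)/ma-def2-SVP (with p functions on hydrogen) in a conductor-like polarizable continuum model of water unless the sentence names something else, and every barrier as measured from the separated molecules; the geometries were optimised in that medium too. The calculation finds a 10.8 kcal/mol barrier above the separated molecules, in electronic energy at ωB97M-V/def2-TZVP//B3LYP-D3(BJ)/ma-def2-SVP (with p functions on hydrogen) in a conductor-like polarizable continuum model of water. Zero-point energy is the first term to enter, and with it the step shows a 9.6 kcal/mol barrier above the separated molecules, in electronic energy with zero-point energy at ωB97M-V/def2-TZVP//B3LYP-D3(BJ)/ma-def2-SVP (with p functions on hydrogen) in a conductor-like polarizable continuum model of water. Enthalpy is the next kind. The enthalpy of activation is the heat content of the transition state minus that of the starting molecules, with vibrational and thermal terms included at a chosen temperature. This step has an 8.2 kcal/mol barrier above the separated molecules, in enthalpy at ωB97M-V/def2-TZVP//B3LYP-D3(BJ)/ma-def2-SVP (with p functions on hydrogen) in a conductor-like polarizable continuum model of water. Free energy comes next, at a 19.2 kcal/mol barrier above the separated molecules, in free energy (harmonic, 1 atm) at ωB97M-V/def2-TZVP//B3LYP-D3(BJ)/ma-def2-SVP (with p functions on hydrogen) in a conductor-like polarizable continuum model of water. A different treatment of the low modes brings a 19.5 kcal/mol barrier above the separated molecules, in free energy (low modes after Grimme, 1 atm) at ωB97M-V/def2-TZVP//B3LYP-D3(BJ)/ma-def2-SVP (with p functions on hydrogen) in a conductor-like polarizable continuum model of water. The standard state is one more choice, and the calculation then arrives at a 17.6 kcal/mol barrier above the separated molecules, in free energy (low modes after Grimme, 1 M) at ωB97M-V/def2-TZVP//B3LYP-D3(BJ)/ma-def2-SVP (with p functions on hydrogen) in a conductor-like polarizable continuum model of water.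

All of these count from the separated molecules. The two partners also form a complex, a minimum at the reactant end of the path, and that minimum is a starting point of its own. From that complex the step has a 16.0 kcal/mol barrier above the complex of the two partners, in electronic energy at ωB97M-V/def2-TZVP//B3LYP-D3(BJ)/ma-def2-SVP (with p functions on hydrogen) in a conductor-like polarizable continuum model of water. The free energy from the same complex stands at a 13.9 kcal/mol barrier above the complex of the two partners, in free energy (low modes after Grimme, 1 M) at ωB97M-V/def2-TZVP//B3LYP-D3(BJ)/ma-def2-SVP (with p functions on hydrogen) in a conductor-like polarizable continuum model of water.

Where does the step lead? The path ends with a reaction energy between the minima at the two ends of the path, in electronic energy at ωB97M-V/def2-TZVP//B3LYP-D3(BJ)/ma-def2-SVP (with p functions on hydrogen) in a conductor-like polarizable continuum model of water that comes to 2.9 kcal/mol. The same two minima have a reaction energy between the minima at the two ends of the path, in electronic energy at B3LYP-D3(BJ)/ma-def2-SVP (with p functions on hydrogen) in a conductor-like polarizable continuum model of water that comes to 4.8 kcal/mol.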